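`C[C:1]1(C)[S:3][CH:7]=[CH:8][CH:4]=[C:6]1C(=O)C(F)(F)F`

Two methyl groups sit on C1, the saturated ring carbon, and its ring neighbour C6 carries a trifluoroacetyl group, in the reaction as drawn: `C[C:1]1(C)[S:3][CH:7]=[CH:8][CH:4]=[C:6]1C(=O)C(F)(F)F>>C[C:1](C)=[C:6](C(=O)C(F)(F)F)/[CH:4]=[CH:8]\[CH:7]=[S:3]`. As drawn, from left to right, this step is a six-electron ring opening of a 2H-thiopyran, in which the bond from sulfur to the saturated ring carbon breaks, to an open-chain thiocarbonyl compound with a cis middle double bond.

The reactant `C[C:1]1(C)[S:3][CH:7]=[CH:8][CH:4]=[C:6]1C(=O)C(F)(F)F` has a six-membered ring made of S3, C7, C8, C4, C6 and C1, in that order. S3 is bonded to C1 and to C7, and C7, C8 and C4 each bear one hydrogen. The ring holds two carbon-carbon double bonds, C7-C8 and C4-C6, and C1-C6 is drawn as a single bond. In the step, S3-C1 breaks and the ring opens. C6-C4 drops to a single bond and C8-C7 drops to a single bond. S3-C7 rises to a double bond, C1-C6 rises to a double bond and C4-C8 rises to a double bond. What is new in the product `C[C:1](C)=[C:6](/[CH:4]=[CH:8]\[CH:7]=[S:3])C(=O)C(F)(F)F` is the open chain: S3 is a terminal thiocarbonyl sulfur bonded to C7 alone, and C1, with its two methyl groups, is an alkene carbon at the other end. C6 bears the trifluoroacetyl group on its new double bond to C1.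

Electronic energies in the gas phase, barriers from the reactant at its lowest located minimum; both levels on geometries from B3LYP-D3(BJ)/def2-SVP. From B3LYP-D3(BJ)/def2-SVP to B3LYP-D3(BJ)/def2-TZVP this step's barrier goes from 23.2 kcal/mol to 23.9 kcal/mol: by +0.7 kcal/mol. In its class the 290 steps computed alike have a median move of +0.3 kcal/mol; eight of ten are found in the span from +0.1 kcal/mol to +0.7 kcal/mol: this step lies at the upper edge of that span. At +0.3 kcal/mol the class's median move adds little, so the allowance matters most; what carries over to a next step computed alike is the barrier at B3LYP-D3(BJ)/def2-SVP plus the class's median, with an allowance of 0.4 kcal/mol, as an estimate of the barrier at B3LYP-D3(BJ)/def2-TZVP: of the steps counted, eight of ten or more bear that out. If nothing is added, this step's barrier at B3LYP-D3(BJ)/def2-SVP is 0.7 kcal/mol off the one at B3LYP-D3(BJ)/def2-TZVP; counting the median in, the sum is 23.5 kcal/mol, the distance 0.4 kcal/mol: within the allowance. This step is one of the 290 steps counted.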